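`CC(=O)[CH:6]=[N+:8]=[N-:2].O=S(=O)(c1ccc(Cl)cc1)[C:7]#[N:5]>>CC(=O)[C@@H:6]1[N:8]=[N:2][N:5]=[C:7]1S(=O)(=O)c1ccc(Cl)cc1`

`C[CH:6]=[N+:8]=[N-:2].O=S(=O)(c1ccc(Cl)cc1)[C:7]#[N:5]>>C[C@@H:6]1[N:8]=[N:2][N:5]=[C:7]1S(=O)(=O)c1ccc(Cl)cc1`

The two reactions drawn here belong to one class: read from left to right, each is a 1,3-dipolar cycloaddition of a diazo compound to a cyano group.

The single change between the two structures is the group on C6: an acetyl group in the acetyl member, a methyl group in the methyl member. The acetyl member starts from diazoacetone, the methyl member from diazoethane. In each diazo compound C6 bears one hydrogen and is bonded to N8, which is bonded to the terminal N2; N8 carries the formal positive charge and N2 the formal negative one. The partner is the same molecule in both members, a sulfonyl cyanide: the cyano group C7-N5 is bonded through C7 to the sulfur of a sulfonyl group, and the sulfur bears a phenyl ring with a chlorine atom para to it. Two bonds form in both reactions, C6-C7 and N2-N5, and no bond breaks as drawn. C6-N8 drops to a single bond, and the triple bond C7-N5 becomes a double bond. The changed group sits directly on a reacting atom: C6 is one end of the new bond C6-C7. The sulfonyl group sits on C7, the other end of that bond. Each product is a ring of five atoms, C6, N8, N2, N5 and C7, with one double bond between N8 and N2 and another between N5 and C7. In the ring, C6 keeps its hydrogen and the acetyl or methyl group, and C7 keeps the sulfonyl group.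

Two barriers that lie 1.0 kcal/mol or less apart count as too close to call; both members' barriers are counted from the separated molecules; the kind of energy and the medium stay the same throughout: electronic energy, in the gas phase; the geometries come from B3LYP-D3(BJ)/def2-SVP for both levels.

The barriers at M06-2X/def2-TZVP are 14.7 kcal/mol for the acetyl member and 3.7 kcal/mol for the methyl member; the methyl member's is the lower by 11.0 kcal/mol.

At ωB97M-V/def2-TZVP, the acetyl member has a barrier of 13.3 kcal/mol and the methyl member one of 3.4 kcal/mol: the methyl member has the lower one, by 9.9 kcal/mol.

The change from M06-2X/def2-TZVP to ωB97M-V/def2-TZVP moves the acetyl member's barrier by -1.4 kcal/mol and the methyl member's by -0.3 kcal/mol; the methyl member's barrier less the acetyl member's makes a gap of -11.0 kcal/mol before the change and of -9.9 kcal/mol after, a move of 1.1 kcal/mol.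

Over 47 counted pairs, made of 39 reactions of this class, the same change of level moves a barrier by 1.3 kcal/mol in the median and a pair's gap by 0.4 kcal/mol, sizes without sign; eight of ten gaps move by 1.2 kcal/mol or less; counted over the 37 pairs whose gap is called at M06-2X/def2-TZVP: the same order at ωB97M-V/def2-TZVP in 35, the other order in none, too close to call in 2; the count holds this pair too.

If a further pair of this class is in question, take the gap at M06-2X/def2-TZVP as the estimate of the gap at ωB97M-V/def2-TZVP, usually to within 1.2 kcal/mol; against a gap's 0.4 kcal/mol, a barrier's own median move is 1.3 kcal/mol: twice as much or more; the 1.2 kcal/mol comes from the spread of the gaps' moves and holds nothing of the error of either level.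

Here the gap moves by 1.1 kcal/mol and so lies within the 1.2 kcal/mol that eight of ten keep; the methyl member has the lower barrier at M06-2X/def2-TZVP and at ωB97M-V/def2-TZVP alike: the order holds.

How often such an estimate holds was counted on some computed cases of the class; for further cases it may hold less often.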